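What did the forecaster have in front of it, and what was missing? It had the two drawn molecules, the product, the list of bonds that change, the method and the question. It had no energy, no length and no bond order. The reaction as drawn is `C/[CH:4]=[N:6]\N.C[N:3](O)[CH3:8]>>C[C@H:4]([N:6](N)[CH3:8])[N:3](C)O`, and partner A is `C/[CH:4]=[N:6]\N`, which bears C4 and N6, and partner B is `C[N:3]([CH3:8])O`, which bears N3 and C8. The drawing says this much to anyone: N3-C4 forms, C8-N6 forms, C8-N3 breaks, and C4-N6, drawn double in the hydrazone, drops to a single bond in the product. A methyl group leaves one nitrogen and arrives at another, while the nitrogen it left attaches to carbon. The reacting atoms N3, C4, N6 and C8 close a ring of four atoms at the transition state.

From there the reasoning was the forecaster's own. The forecaster pictured the step as the addition of a single bond across a double bond through a four-centre arrangement, and it reasoned that orbital symmetry should disfavour such an event strongly. It thought the methyl group would be a poor migrator, since its carbon would have neither a lone pair nor a pi system with which to bridge two centres. The forecaster judged that the hydroxyl group on N3 and the amino group on N6 would not rescue such a path. On the height of the climb it therefore expected a value typical of forbidden methyl shifts. For the geometry, the forecaster assumed that the migrating methyl would stand roughly midway between the two nitrogens. Both partial bonds to C8 should then be long and close to equal, with the breaking one expected to be slightly the shorter. The forecaster concluded that the saddle point would be balanced between the two ends, and it guessed a central transition state.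

What has to be known to test this? Begin with the geometry, which asks for nothing beyond the optimised structures. Where does the bond that breaks start? The reactant end of the path has a C8-N3 distance of 1.45 Å at the reactant end of the path. How far has it stretched at the top? The saddle point shows a C8-N3 distance of 2.05 Å at the transition state. The forecast of 2.05 Å for C8-N3 was exactly right, which counts as a hit. Then the other side of the methyl group, where the optimised structure has a C8-N6 distance of 2.25 Å. On that contact, the forecast of 2.12 Å for C8-N6 was 0.13 Å too short, which counts as a hit. Where is this distance bound for? The path ends with a C8-N6 distance of 1.45 Å at the product end of the path. The third bond of the ring remains, and the same saddle point has an N3-C4 distance of 1.50 Å at the transition state, against an N3-C4 distance of 1.47 Å at the product end of the path.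

Lengths alone do not say how much of each bond exists, and a second measure is needed. Its definition comes with it: by bond order is meant the Wiberg bond order in the IAO basis, by charge the IAO charge, at B3LYP-D3(BJ)/def2-SVP. By this measure, N3-C4 stands at 90% of its change in bond order at the transition state. For the two bonds to the methyl carbon, C8-N6 stands at 43% of its change in bond order, and C8-N3 stands at 56% of its change in bond order. What do these give when averaged? The answer is that on average the three forming and breaking bonds stand at 63% of their change in bond order. As to where the saddle point lies on the path, the blind forecast that the transition state would be central does not hold: the saddle point is late.

What does reaching this geometry cost each molecule? An energy needs a convention, stated once: the level is M06-2X/def2-TZVP//B3LYP-D3(BJ)/def2-SVP in the gas phase and the energies are given in electronic energy, unless something else is named; a barrier is counted from the complex of the two partners. Bending the two molecules into their shapes at the saddle point is priced separately, and the electronic distortion energy of partner A at B3LYP-D3(BJ)/def2-SVP in the gas phase, 42.6 kcal/mol, is smaller than that of partner B, 63.4 kcal/mol. Against these costs stands an electronic interaction energy of -40.4 kcal/mol between the two distorted partners at the transition state at B3LYP-D3(BJ)/def2-SVP in the gas phase. How do the two ends of the path compare? The calculation finds a -3.8 kcal/mol reaction energy in electronic energy between the minima at the two ends of the path at M06-2X/def2-TZVP//B3LYP-D3(BJ)/def2-SVP in the gas phase. The last question is the height of the climb itself. One answer is a barrier of 65.7 kcal/mol in electronic energy above the separated molecules at B3LYP-D3(BJ)/def2-SVP in the gas phase. Beside it stands a barrier of 81.7 kcal/mol in electronic energy above the complex of the two partners at M06-2X/def2-TZVP//B3LYP-D3(BJ)/def2-SVP in the gas phase. The blind forecast of 55.0 kcal/mol for the barrier in electronic energy above the complex of the two partners at M06-2X/def2-TZVP//B3LYP-D3(BJ)/def2-SVP in the gas phase was 26.7 kcal/mol too low.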